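`C=[C:8]1[C:3](C)=[C:5](N)C[NH:1]1`

A: Start with the bonds. N1-C5 forms and N1-C8 breaks. N1 leaves one carbon and ends on the other, with C3 between them.

B: Show me both ends.

A: The reactant is `C=[C:8]1[C:3](C)=[C:5](N)C[NH:1]1`, a five-membered ring that holds N1, C8, C3, C5 and one methylene group. C8 carries a methylene group outside the ring, C3 a methyl group, C5 an amino group. The product is `C=[C:8]=[C:3](C)[C:5]1(N)C[NH:1]1`.

B: So the five-membered ring opens and a three-membered ring of N1, C5 and the ring methylene closes. What happens to the carbon chain?

A: C5-C3 drops to a single bond. C8-C3 rises to a double bond. C8 then holds two double bonds, one to C3 and one to the outer methylene group.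

B: And at the saddle point?

A: There the reacting atoms N1, C8, C3 and C5 form a ring of four atoms. The saddle point and the minima on both sides of it were optimised at B3LYP-D3(BJ)/def2-SVP; the other two levels are single points on those structures.

B: Then two things are open. How high is the barrier? And by how much does the number differ when the level is changed?

A: The convention comes ahead of any energy: barriers are counted from the minimum at the reactant end of the path; unless something else is named they are given in electronic energy, in the gas phase, at B3LYP-D3(BJ)/def2-SVP.

B: Shifts before totals, please, one level after the other.

A: Taking the two single-point levels in turn, in electronic energy in the gas phase, the change from B3LYP-D3(BJ)/def2-SVP to M06-2X/def2-TZVP//B3LYP-D3(BJ)/def2-SVP raises the barrier, counted from the minimum at the reactant end of the path, by 4.3 kcal/mol.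

B: And the other one?

A: For that one, in electronic energy in the gas phase, the change from B3LYP-D3(BJ)/def2-SVP to ωB97M-V/def2-TZVP//B3LYP-D3(BJ)/def2-SVP raises the barrier, counted from the minimum at the reactant end of the path, by 3.0 kcal/mol.

B: Now the barriers themselves, in the same order of levels.

A: For this ring opening and closure, the barrier in electronic energy above the minimum at the reactant end of the path in the gas phase, always with the saddle point and the minima on both sides as optimised at B3LYP-D3(BJ)/def2-SVP, comes to 86.9 kcal/mol at B3LYP-D3(BJ)/def2-SVP, 91.2 kcal/mol at M06-2X/def2-TZVP and 89.9 kcal/mol at ωB97M-V/def2-TZVP.

B: What of the energy between the two minima? Begin with the level of the geometry.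

A: The calculation finds a 49.9 kcal/mol reaction energy in electronic energy between the minima at the two ends of the path at B3LYP-D3(BJ)/def2-SVP in the gas phase.

B: Next level.

A: The single points yield a 43.4 kcal/mol reaction energy in electronic energy between the minima at the two ends of the path at M06-2X/def2-TZVP//B3LYP-D3(BJ)/def2-SVP in the gas phase.

B: And the third?

A: Here the product minimum stands at a 45.2 kcal/mol reaction energy in electronic energy between the minima at the two ends of the path at ωB97M-V/def2-TZVP//B3LYP-D3(BJ)/def2-SVP in the gas phase.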